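`O=[C:8]1[O:4][CH2:3][C@H:9]1c1ccccn1>>O=[C:8]=[CH:9]c1ccccn1.[O:4]=[CH2:3]`

`O=[C:8]1[O:4][CH2:3][C@@H:9]1c1ccoc1>>O=[C:8]=[CH:9]c1ccoc1.[O:4]=[CH2:3]`

The two reactions shown share their class: either one, taken from left to right as drawn, is a [2+2] cycloreversion of a beta-lactone to a ketene and a carbonyl compound.

Both reactions have the same reacting atoms: on the left-hand side of the 2-pyridyl member and of the 3-furyl member alike, C8, O4, C3 and C9 form a four-membered lactone ring. In that ring, C8 carries the carbonyl oxygen and is bonded to O4 and C9; O4 is bonded to C3, a methylene carbon; and C3 is bonded to C9, which bears one hydrogen and the varied group. The right-hand side of each member holds two separate molecules: a ketene, in which C8 stands between the carbonyl oxygen and C9, and formaldehyde, made up of C3 and O4. Of the four ring bonds, C9-C3 breaks and O4-C8 breaks. C9-C8 rises to a double bond, and C3-O4 rises to a double bond. The one group changed from one member to the other is the ring on C9: a pyridine ring joined through the carbon next to its nitrogen in the 2-pyridyl member, and a furan ring joined through a carbon one atom removed from its oxygen in the 3-furyl member. On both sides of each reaction, this group sits directly on C9, an atom whose bonds change.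

Lower means further towards the negative; at 1.0 kcal/mol or less apart, two reaction energies are too close to call; right-hand side less left-hand side, taken between the separate, relaxed molecules of the two sides: that is either member's reaction energy; the structures of reactants and products were optimised once, in the gas phase, and both media use them; the level B3LYP-D3(BJ)/def2-SVP and electronic energy are common to the four reaction energies.

In the gas phase the reaction energy of the 2-pyridyl member is 32.2 kcal/mol and that of the 3-furyl member 34.5 kcal/mol, so that the 2-pyridyl member lies 2.3 kcal/mol lower.

The 2-pyridyl member has a reaction energy of 32.1 kcal/mol in a conductor-like polarizable continuum model of toluene, the 3-furyl member one of 34.4 kcal/mol: the 2-pyridyl member is lower in reaction energy by 2.3 kcal/mol.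

Run the 3-furyl member's reaction forwards and the 2-pyridyl member's backwards, on paper: the energy of that exchange is the 3-furyl member's reaction energy less the 2-pyridyl member's.

Putting the conductor-like model of toluene in place of the gas phase shifts the 2-pyridyl member's reaction energy by -0.1 kcal/mol and the 3-furyl member's by -0.1 kcal/mol; the difference is +2.3 kcal/mol both times: unchanged to the tenth.

In this class, where 170 pairs of 138 reactions are counted, a reaction energy shifts by 0.2 kcal/mol in the median, a difference by 0.2 kcal/mol (sizes only); eight in ten differences change by 0.5 kcal/mol at most; ranking is possible in the gas phase for 136 pairs: in the conductor-like model of toluene the ranking comes out the same in 135, opposite in none, too close to call in 1; this pair is part of that count.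

Given a further pair from this class, take the difference in the conductor-like model of toluene to be its value in the gas phase: within 0.5 kcal/mol of that value eight times out of ten; in 135 of the 136 ranked pairs the lower member stays the same; in this class one reaction energy alone shifts no more than a difference changes: 0.2 kcal/mol against 0.2 kcal/mol in the median; agreement between the two settings is counted; the accuracy of the continuum model is a separate matter.

The rule holds exactly here: the difference is the same to the tenth at both settings; and the 2-pyridyl member keeps the lower reaction energy from the gas phase to the conductor-like model of toluene.

How often such an estimate holds was counted on some computed cases of the class; for further cases it may hold less often.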